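`O=[C:1]=[CH:3]Cl.CCC[CH:9]=[O:5]`

Two bonds have to form: C3-C9 and C1-O5. C3-C1 drops to a single bond. C9-O5 drops to a single bond. I write the partners down as `O=[C:1]=[CH:3]Cl` and `CCC[CH:9]=[O:5]`, and the end point as `CCC[C@H:9]1[O:5][C:1](=O)[C@H:3]1Cl`. I read the product ring off the drawing: C9, C3, C1 and O5 in turn, a four-membered ring. The chlorine stands on C3, the propyl chain on C9, and the outer carbonyl oxygen on C1. The atoms are clear. Now the energies.

The saddle point of this step and the minima on both sides were optimised at B3LYP-D3(BJ)/def2-SVP. I hold those structures fixed. Every other level here is a single point on them. What does each of those levels do to the barrier? How high is the barrier at each one? What is the reaction energy at each one? I fix the convention before any number: barriers are counted from the separated molecules; unless something else is named they are given in electronic energy, in the gas phase, at B3LYP-D3(BJ)/def2-SVP.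

I take the shifts before the barriers, one name after another, one basis set after another. I start here: in electronic energy in the gas phase, the change from B3LYP-D3(BJ)/def2-SVP to M06-2X/6-311+G(d,p)//B3LYP-D3(BJ)/def2-SVP raises the barrier, counted from the separated molecules, by 4.6 kcal/mol. Now the basis set changes: in electronic energy in the gas phase, the change from B3LYP-D3(BJ)/def2-SVP to M06-2X/def2-TZVP//B3LYP-D3(BJ)/def2-SVP raises the barrier, counted from the separated molecules, by 5.0 kcal/mol. A different functional comes next: in electronic energy in the gas phase, the change from B3LYP-D3(BJ)/def2-SVP to ωB97M-V/def2-TZVP//B3LYP-D3(BJ)/def2-SVP raises the barrier, counted from the separated molecules, by 4.0 kcal/mol. Another functional now, with two basis sets in turn: in electronic energy in the gas phase, the change from B3LYP-D3(BJ)/def2-SVP to ωB97X-D/def2-SVP//B3LYP-D3(BJ)/def2-SVP raises the barrier, counted from the separated molecules, by 3.9 kcal/mol. Its second basis set stands here: in electronic energy in the gas phase, the change from B3LYP-D3(BJ)/def2-SVP to ωB97X-D/def2-TZVP//B3LYP-D3(BJ)/def2-SVP raises the barrier, counted from the separated molecules, by 5.9 kcal/mol.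

Those are differences, and I want the barriers themselves. My base number is a 13.4 kcal/mol barrier in electronic energy above the separated molecules at B3LYP-D3(BJ)/def2-SVP in the gas phase. In the same order, I write down an 18.0 kcal/mol barrier in electronic energy above the separated molecules at M06-2X/6-311+G(d,p)//B3LYP-D3(BJ)/def2-SVP in the gas phase. Then I note an 18.4 kcal/mol barrier in electronic energy above the separated molecules at M06-2X/def2-TZVP//B3LYP-D3(BJ)/def2-SVP in the gas phase. The list goes on with a 17.4 kcal/mol barrier in electronic energy above the separated molecules at ωB97M-V/def2-TZVP//B3LYP-D3(BJ)/def2-SVP in the gas phase. Then comes a 17.3 kcal/mol barrier in electronic energy above the separated molecules at ωB97X-D/def2-SVP//B3LYP-D3(BJ)/def2-SVP in the gas phase. The final entry is a 19.3 kcal/mol barrier in electronic energy above the separated molecules at ωB97X-D/def2-TZVP//B3LYP-D3(BJ)/def2-SVP in the gas phase.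

The remaining question concerns the two ends of the step. I begin again at the base with a -37.7 kcal/mol reaction energy in electronic energy between the separate, relaxed molecules of the two sides at B3LYP-D3(BJ)/def2-SVP in the gas phase. I keep the order and write a -37.7 kcal/mol reaction energy in electronic energy between the separate, relaxed molecules of the two sides at M06-2X/6-311+G(d,p)//B3LYP-D3(BJ)/def2-SVP in the gas phase. Then I note a -36.6 kcal/mol reaction energy in electronic energy between the separate, relaxed molecules of the two sides at M06-2X/def2-TZVP//B3LYP-D3(BJ)/def2-SVP in the gas phase. The list goes on with a -38.0 kcal/mol reaction energy in electronic energy between the separate, relaxed molecules of the two sides at ωB97M-V/def2-TZVP//B3LYP-D3(BJ)/def2-SVP in the gas phase. Then comes a -42.2 kcal/mol reaction energy in electronic energy between the separate, relaxed molecules of the two sides at ωB97X-D/def2-SVP//B3LYP-D3(BJ)/def2-SVP in the gas phase. I close with a -36.8 kcal/mol reaction energy in electronic energy between the separate, relaxed molecules of the two sides at ωB97X-D/def2-TZVP//B3LYP-D3(BJ)/def2-SVP in the gas phase.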